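Both reactions join a substituted cyclopentadiene to acetaldehyde, `CC=O`. In the chloro member the ring partner is `ClC1=CC=CC1`, in the methyl member it is `CC1=CC=CC1`. The whole change, written for the chloro member, is `Cl[C:2]1=[CH:9][CH:1]=[CH:5]C1.C[CH:3]=[O:7]>>C[C@H:3]1[C@H:5]2C[C@:2](Cl)([CH:9]=[CH:1]2)[O:7]1`. Two new bonds are drawn: C5-C3 forms between a ring carbon and the carbonyl carbon, and C2-O7 forms between the substituted ring carbon and the carbonyl oxygen. The varied group sits directly on C2, an atom that receives a new bond. C5 carries only hydrogen in both members. The reacting atoms make up a ring of six at the transition state, and both members are taken along the exo path.

The forecaster reasoned that the aldehyde would take electron density from the ring partner. It expected the carbon-carbon bond to run ahead of the carbon-oxygen bond, so that positive character would gather on the allylic atoms and chiefly on C2. A methyl group there was expected to feed density into that centre and to strengthen the interaction with the carbonyl group. Chlorine, the forecaster thought, would pull density out of the ring by induction and would leave C5 a poorer nucleophile. The forecaster also expected an added dipolar cost from binding oxygen to a carbon that already bears chlorine. The methyl member would therefore react over the lower barrier, by a small margin.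

On the convention of the energies, barriers are counted from the separated molecules; unless something else is named they are given in electronic energy, in the gas phase, at ωB97M-V/def2-TZVP//B3LYP-D3(BJ)/def2-SVP. On the ordering of the pair, the blind forecast that the methyl member would have the lower barrier holds: the barrier in electronic energy above the separated molecules at ωB97M-V/def2-TZVP//B3LYP-D3(BJ)/def2-SVP in the gas phase for the methyl member, 19.5 kcal/mol, is lower than that for the chloro member, 22.2 kcal/mol. The barrier in electronic energy above the separated molecules at ωB97M-V/def2-TZVP//B3LYP-D3(BJ)/def2-SVP in the gas phase of the chloro member lies 2.7 kcal/mol above that of the methyl member. The blind forecast of 2.0 kcal/mol for the gap by which the methyl member would lie below the other, both barriers taken in electronic energy above the separated molecules at ωB97M-V/def2-TZVP//B3LYP-D3(BJ)/def2-SVP in the gas phase, came out 0.7 kcal/mol too small, which counts as a hit.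

The transition states come next, and here by bond order is meant the Wiberg bond order in the IAO basis, by charge the IAO charge, at B3LYP-D3(BJ)/def2-SVP. The substituent stands on C2, and the bond to ask about is C2-O7. In the calculation, at the transition state of the chloro member, C5-C3 is further along than C2-O7, and C5-C3 is further along than C2-O7 at the transition state of the methyl member. On the substituted carbon itself, the charge on C2 at the transition state of the chloro member, 0.11 e, is more negative than that at the transition state of the methyl member, 0.16 e. For the remaining quantities, the two members are about the same in the mean share of their change in bond order that the two forming bonds have made, the charge on C5, the charge on C3, the charge on O7 and the synchronicity, all at the transition state. Along the path, the transition state is central in both members. As to where the step ends, the reaction energy in electronic energy between the separate, relaxed molecules of the two sides at ωB97M-V/def2-TZVP//B3LYP-D3(BJ)/def2-SVP in the gas phase for the methyl member, -13.0 kcal/mol, and that for the chloro member, -12.1 kcal/mol, are about the same. With the geometry's own method, the barrier in electronic energy above the separated molecules at B3LYP-D3(BJ)/def2-SVP in the gas phase for the chloro member, 18.9 kcal/mol, is higher than that for the methyl member, 16.2 kcal/mol.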